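As drawn, `[CH2:5]=[CH:9][O:7][CH2:8][C:3](=[CH2:1])c1cccnc1` carries a pyridyl ring on C3, the inner carbon of a double bond whose outer end is the methylene C1. C3 also bears the methylene C8, and C8 is joined through the ether oxygen O7 to a vinyl group made of C9 and the terminal C5. To reach `[CH2:8]=[C:3]([CH2:1][CH2:5][CH:9]=[O:7])c1cccnc1`, C5-C1 forms and O7-C8 breaks. C3-C1 drops to a single bond while C8-C3 rises to a double bond, and C5-C9 drops to a single bond while C9-O7 rises to a double bond. The reacting atoms form a ring of six at the transition state, in the boat shape.

The forecaster reasoned that three electron pairs shifting around such a ring should cost a moderate climb. It thought that C3 would give up some conjugation with the pyridyl ring on the way, and it reasoned that the ring's support for any character building at C3 would roughly offset this. The ring nitrogen was expected to matter only through a remote inductive pull. The boat was expected to lie above a chair arrangement. For the reaction energy the forecaster argued that the bond trade ending in a carbonyl should release energy, and that the new alkene would keep its conjugation with the pyridyl ring.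

On convention, what follows is electronic energy at ωB97M-V/def2-TZVP on geometries from B3LYP-D3(BJ)/def2-SVP in the gas phase wherever nothing else is named, with each barrier counted from the reactant at its lowest located minimum. The saddle point then stands at a barrier of 34.9 kcal/mol in electronic energy above the reactant at its lowest located minimum at ωB97M-V/def2-TZVP//B3LYP-D3(BJ)/def2-SVP in the gas phase. The blind forecast of 33.0 kcal/mol for the barrier in electronic energy above the reactant at its lowest located minimum at ωB97M-V/def2-TZVP//B3LYP-D3(BJ)/def2-SVP in the gas phase lies 1.9 kcal/mol under the calculated value and counts as a hit. For the energy of the two sides, the blind forecast of -20.0 kcal/mol for the reaction energy in electronic energy between the separate, relaxed molecules of the two sides at ωB97M-V/def2-TZVP//B3LYP-D3(BJ)/def2-SVP in the gas phase lies 1.9 kcal/mol under the calculated value and counts as a hit.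

The same saddle point can be quoted in other kinds of energy. Zero-point energy is the vibrational energy that a molecule keeps even in its lowest state. With this term included, going from electronic energy to electronic energy with zero-point energy at B3LYP-D3(BJ)/def2-SVP in the gas phase lowers the barrier, counted from the reactant at its lowest located minimum, by 1.4 kcal/mol. One kind further, going from electronic energy to enthalpy at B3LYP-D3(BJ)/def2-SVP in the gas phase lowers the barrier, counted from the reactant at its lowest located minimum, by 1.8 kcal/mol. The thermal and standard-state terms lead to a barrier of 34.4 kcal/mol in free energy (harmonic, 1 M) above the reactant at its lowest located minimum at ωB97M-V/def2-TZVP//B3LYP-D3(BJ)/def2-SVP in the gas phase. Treating the low modes differently yields a barrier of 34.0 kcal/mol in free energy (low modes after Grimme, 1 M) above the reactant at its lowest located minimum at ωB97M-V/def2-TZVP//B3LYP-D3(BJ)/def2-SVP in the gas phase.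

There remains the level of theory: with the saddle point and the minima on both sides kept as optimised at B3LYP-D3(BJ)/def2-SVP, the barrier in electronic energy above the reactant at its lowest located minimum in the gas phase comes to 29.4 kcal/mol at B3LYP-D3(BJ)/def2-SVP, 30.1 kcal/mol at B3LYP/6-31G(d), 28.0 kcal/mol at B3LYP-D3(BJ)/def2-TZVP, 30.9 kcal/mol at PBE0-D3(BJ)/def2-TZVP and 34.9 kcal/mol at ωB97M-V/def2-TZVP.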